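`c1ccc([C@@H:2]2[CH:1]=[CH:9][O:3]2)nc1`

The bonds to work through are O3-C2, O3-C9, C1-C2 and C9-C1 in `c1ccc([C@@H:2]2[CH:1]=[CH:9][O:3]2)nc1>>c1ccc(/[CH:2]=[CH:1]\[CH:9]=[O:3])nc1`. As drawn, from left to right, this step is a four-electron ring opening of a 2H-oxete.

The starting material, `[CH:9]1=[CH:1][C@@H:2](c2ccccn2)[O:3]1`, is a four-membered ring of one oxygen and three carbons, made up of C2, C1, C9 and O3. C1 and C9 share the ring's double bond, and each of them bears one hydrogen and nothing else. O3 links C9 to C2 and has no other partner. C2 is the saturated ring carbon. It carries one hydrogen and a pyridine ring, attached through the pyridine carbon next to the ring nitrogen, and it is the one stereocentre of the molecule, drawn as a single enantiomer. The pyridine ring stands on C2 on both sides of the arrow, and none of its own bonds changes.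

Opening the ring means that O3-C2 breaks, and this is the one link lost outright. C1-C2 rises to a double bond, C9-C1 drops to a single bond, and O3-C9 rises to a double bond. No atom gains a new partner: the chain C2, C1, C9, O3 stays connected, and each hydrogen stays on its carbon.

The product, `[O:3]=[CH:9]/[CH:1]=[CH:2]\c1ccccn1`, is an open chain with an aldehyde at C9, where O3 is now the carbonyl oxygen, and a new C1-C2 double bond with the pyridine ring on C2. As drawn, the pyridine ring and C9 stand on the same side of that double bond, and the stereocentre at C2 is gone.

In this class one molecule passes through the saddle point; level, geometries and harmonic frequencies: B3LYP-D3(BJ)/def2-SVP, gas phase; both barriers count from the reactant at its lowest located minimum. The energy that vibrations keep at absolute zero, the zero-point energy, differs between starting point and saddle point: that difference is added. The barrier goes from 27.5 kcal/mol in electronic energy to 25.7 kcal/mol with zero-point energy: by -1.8 kcal/mol. Four in five of 212 counted reactions of the class show a correction from -2.0 kcal/mol to -1.3 kcal/mol, median -1.8 kcal/mol. Taking 1.8 kcal/mol off the electronic barrier of each of these reactions gave the one with zero-point energy to within 0.5 kcal/mol in at least four cases in five: the margin to keep. For this reaction the median correction gives 25.7 kcal/mol, the computed barrier 25.7 kcal/mol: a gap of 0.0 kcal/mol, inside the margin.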